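Let us put the step on the board: `[H]/N=[C:4]1\CC(C)[CH:9]=[CH:8][N:5]1C>>[H]/N=[C:4]1\CC(C)[CH:9]1/[CH:8]=[N:5]/C`. On the left we have a six-membered ring. C4 carries the exocyclic imine nitrogen with its hydrogen, and it is bonded to N5, which carries a methyl group. N5 is joined to C8, C8 is doubly bonded to C9, and C9 is bonded to the ring carbon bearing a methyl group. A methylene group links that carbon to C4.

Now the right-hand side. C4-C9 forms and closes a four-membered ring, made up of C4, the methylene carbon, the methyl-bearing carbon and C9. N5-C4 breaks. N5-C8 rises to a double bond, and C8-C9 drops to a single bond. C9 now carries an imine side chain, with the methyl group still on N5.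

At the saddle point of this step, the reacting atoms C4, N5, C8 and C9 form a ring of four atoms. The saddle point and the minima on both sides were optimised at B3LYP-D3(BJ)/def2-SVP, in gas phase. Each further level we take up is a single point on those structures.

So we write three questions on the board. How high is the barrier? What does the reaction energy come to? How far do these numbers differ from level to level?

Barriers are counted from the minimum at the reactant end of the path; unless something else is named they are given in electronic energy, in the gas phase, at B3LYP-D3(BJ)/def2-SVP. Our opening entry for this ring opening and closure is an 88.2 kcal/mol barrier in electronic energy above the minimum at the reactant end of the path at B3LYP-D3(BJ)/def2-SVP in the gas phase. Beside it we write a reaction energy in electronic energy between the minima at the two ends of the path at B3LYP-D3(BJ)/def2-SVP in the gas phase that comes to 31.0 kcal/mol.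

Let us take the next name on our list. The calculation now gives a 90.2 kcal/mol barrier in electronic energy above the minimum at the reactant end of the path at M06-2X/def2-TZVP//B3LYP-D3(BJ)/def2-SVP in the gas phase. Next to that entry goes a reaction energy in electronic energy between the minima at the two ends of the path at M06-2X/def2-TZVP//B3LYP-D3(BJ)/def2-SVP in the gas phase that comes to 30.2 kcal/mol. Set against B3LYP-D3(BJ)/def2-SVP, M06-2X/def2-TZVP//B3LYP-D3(BJ)/def2-SVP raises the barrier, counted from the minimum at the reactant end of the path, by 2.0 kcal/mol, both in electronic energy in the gas phase.

One name remains on our list. For the same step we now have an 87.8 kcal/mol barrier in electronic energy above the minimum at the reactant end of the path at ωB97M-V/def2-TZVP//B3LYP-D3(BJ)/def2-SVP in the gas phase. The last line on the board adds a reaction energy in electronic energy between the minima at the two ends of the path at ωB97M-V/def2-TZVP//B3LYP-D3(BJ)/def2-SVP in the gas phase that comes to 27.8 kcal/mol. Set against B3LYP-D3(BJ)/def2-SVP, ωB97M-V/def2-TZVP//B3LYP-D3(BJ)/def2-SVP moves the barrier, counted from the minimum at the reactant end of the path, by 0.4 kcal/mol, which counts as about the same, both in electronic energy in the gas phase.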